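We begin at the whiteboard with the frontier orbitals of the two molecules in front of us, where partner A is `[CH:9]#[C:5]C`, which bears C5 and C9, and partner B is `[Cl:2][B:6]1Oc2ccccc2O1`, which bears Cl2 and B6. On the left of the board we write the HOMO of partner A at -7.3 eV at B3LYP-D3(BJ)/def2-SVP and the LUMO of partner A at 1.3 eV at B3LYP-D3(BJ)/def2-SVP. On the right we write the HOMO of partner B at -6.8 eV at B3LYP-D3(BJ)/def2-SVP and the LUMO of partner B at -0.7 eV at B3LYP-D3(BJ)/def2-SVP. Which pairing of filled and empty orbital brings the two closest? Here the gap from the HOMO of partner A to the LUMO of partner B at B3LYP-D3(BJ)/def2-SVP, 6.6 eV, is smaller than the gap from the HOMO of partner B to the LUMO of partner A at B3LYP-D3(BJ)/def2-SVP, 8.1 eV.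

Now let us draw the whole step: `C[C:5]#[CH:9].c1ccc2c(c1)O[B:6]([Cl:2])O2>>C/[C:5](=[CH:9]/[B:6]1Oc2ccccc2O1)[Cl:2]`. The step drawn here, read from left to right, is a haloboration of an alkyne, boron and the halogen adding to one side over four centres. C5 carries the methyl group, C9 carries one hydrogen, and B6 sits between two ring oxygens with the chlorine as its third neighbour. Two bonds form, C9-B6 and C5-Cl2, and one breaks, B6-Cl2. The triple bond C9-C5 on the left is a double bond on the right. That leaves us with several open questions. How far has each bond come at the saddle point? Which of the two new bonds moves first? Which way does charge flow? What does the climb cost?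

We go to the saddle point. It carries a single imaginary frequency of 329i cm-1, and the optimised structure has C9-B6 at 1.67 Å and C5-Cl2 at 2.43 Å and B6-Cl2 at 1.99 Å at the transition state. To follow how far each bond has come, we note that the charges are IAO charges and the bond orders are of Wiberg's kind, in the IAO basis, at B3LYP-D3(BJ)/def2-SVP. In the new bond to boron, C9-B6 stands at 67% of its change in bond order at the transition state. For the new bond to chlorine, C5-Cl2 stands at 28% of its change in bond order. At the bond being given up, B6-Cl2 stands at 39% of its change in bond order. What about the sequence? Along the path C9-B6 changes before C5-Cl2. Where on the path are we? This is a central transition state, and the path has a single stage. As for the flow of charge, partner A has given up 0.32 e of charge at the transition state, and partner B has taken up 0.32 e of charge at the transition state.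

Now for the cost. The setting, unless another is named: electronic energy, ωB97M-V/def2-TZVP//B3LYP-D3(BJ)/def2-SVP, the gas phase, with a barrier measured from the complex of the two partners. Bending the two partners into shape has its price, and the electronic distortion energy of partner A at B3LYP-D3(BJ)/def2-SVP in the gas phase, 19.6 kcal/mol, is smaller than that of partner B, 35.6 kcal/mol. Once bent, they meet with an electronic interaction energy of -34.6 kcal/mol between the two distorted partners at the transition state at B3LYP-D3(BJ)/def2-SVP in the gas phase. For the step as a whole, the calculation gives a barrier that comes to 31.1 kcal/mol above the complex of the two partners, in electronic energy at ωB97M-V/def2-TZVP//B3LYP-D3(BJ)/def2-SVP in the gas phase. Where does the step end? It ends with a reaction energy of -15.0 kcal/mol between the minima at the two ends of the path, in electronic energy at ωB97M-V/def2-TZVP//B3LYP-D3(BJ)/def2-SVP in the gas phase.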